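The case discussed here is `O=[C:8]=[C:7](F)F.C[C:3]#[C:9]C(F)F>>C[C:3]1=[C:9](C(F)F)[C:7](F)(F)[C:8]1=O`. As drawn, C7 carries two fluorine atoms and stands in a double bond to C8, and C8 in turn stands in a double bond to oxygen; no substituent other than that oxygen sits on C8. In the second molecule C3 carries a methyl group and C9 a difluoromethyl group, and the two carbons share a triple bond. Partner A is `O=[C:8]=[C:7](F)F`, which bears C7 and C8, and partner B is `C[C:3]#[C:9]C(F)F`, which bears C3 and C9. As drawn, from left to right, this step is a [2+2] cycloaddition of a ketene with an alkyne to a cyclobutenone.

The labels fix the connectivity of the product: C7 ends up bonded to C9, and C8 to C3. Two bonds form, C7-C9 and C8-C3. C7-C8 drops to a single bond. C3-C9 is drawn triple on the left of the arrow and double on the right, and the carbon-oxygen double bond at C8 is drawn on both sides. The product as drawn holds a four-membered ring. C7-C9 joins the carbon bearing the fluorine atoms to the carbon bearing the difluoromethyl group, while C8-C3 joins the carbonyl carbon to the carbon bearing the methyl group.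

The drawing leaves several questions open. Do the two new bonds change in step along the path, or does one of them run ahead? How do the frontier orbitals of the partners pair up, and what becomes of the charges on C8 and C9? How far has each bond come at the transition state, and where on the path does that point lie?

Two pairings of frontier orbitals are open to the partners. The gap from the HOMO of partner B to the LUMO of partner A at B3LYP-D3(BJ)/def2-SVP, 5.1 eV, is smaller than the gap from the HOMO of partner A to the LUMO of partner B at B3LYP-D3(BJ)/def2-SVP, 6.8 eV. For the charges and bonds that come next, the bond orders are of Wiberg's kind, in the IAO basis and the charges are IAO charges, at B3LYP-D3(BJ)/def2-SVP. The carbonyl carbon shows C8 with a charge of 0.34 e at the reactant end of the path and then C8 with a charge of 0.27 e at the transition state. The alkyne carbon bearing the difluoromethyl group shows C9 with a charge of -0.12 e at the reactant end of the path and then C9 with a charge of -0.01 e at the transition state.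

The optimised saddle point has lengths of 2.68 Å for C7-C9 and 1.90 Å for C8-C3. The finished ring has C7-C9 at 1.52 Å at the product end of the path and C8-C3 at 1.51 Å. Which of the two new bonds has come further? At the transition state, C7-C9 is less advanced than C8-C3. The saddle point has C7-C9 with a bond order of 0.11 at the transition state and C8-C3 with a bond order of 0.38. Along the path C8-C3 changes before C7-C9, and the path has a single stage. On average the two forming bonds stand at 25% of their change in bond order at the transition state, and this is an early transition state.

How high is the climb to this point, and where does the step end? For the energies, here the level is ωB97M-V/def2-TZVP//B3LYP-D3(BJ)/def2-SVP in the gas phase, energies are told in free energy (harmonic, 1 atm) and a barrier is measured from the complex of the two partners, save where something else is named. The calculation gives a barrier of 16.2 kcal/mol at ωB97M-V/def2-TZVP//B3LYP-D3(BJ)/def2-SVP in the gas phase, in free energy (harmonic, 1 atm), above the complex of the two partners. The end of the step stands at a reaction energy of -63.0 kcal/mol at ωB97M-V/def2-TZVP//B3LYP-D3(BJ)/def2-SVP in the gas phase, in free energy (harmonic, 1 atm), between the minima at the two ends of the path.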